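`CC(=O)[N:8](O)[CH2:5][CH3:2]`

Next to the reacting atoms the drawing shows an amide nitrogen, N8, that bears a hydroxyl group and an acetyl group, and its third substituent is the ethyl group that holds the reacting carbons C5 and C2: `CC(=O)[N:8](O)[CH2:5][CH3:2]>>[H]/[C-:5]=[N+:8](\O)C(C)=O.[CH4:2]`. In this step a carbon-hydrogen bond forms, a carbon-carbon bond breaks, a carbon-hydrogen bond breaks and a carbon-nitrogen single bond becomes a double bond; the steps of its class, steps that start from one molecule, taken from two public data sets and computed anew, all share this pattern of bonds between the same elements. The sorting looks at the changing bonds and at which of them share an atom, at nothing beyond in the molecule; the members hold up to 10 non-hydrogen atoms.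

C5 is the methylene carbon of the ethyl group, bonded to N8, to C2 and to two hydrogens, of which H5 is the one that moves; C2 is the terminal methyl carbon. The step starts from one molecule and yields two. C5-H5 breaks, C5-C2 breaks and C2-H5 forms, all in the same step. C2 and H5 end up in methane, the second product. At the saddle point C2, H5 and C5 form a ring of three atoms, and N8 lies outside it. What is new in the other product is the double bond between the two remaining reacting atoms: C5-N8 rises to a double bond. C5 now bears a single hydrogen and a formal negative charge, and N8 bears a formal positive charge alongside its hydroxyl and acetyl groups.

Electronic energies in the gas phase, barriers from the minimum at the reactant end of the path; both levels on geometries from B3LYP-D3(BJ)/def2-SVP. Between M06-2X/def2-TZVP and ωB97M-V/def2-TZVP this step's barrier moves by -1.0 kcal/mol: from 88.1 kcal/mol to 87.1 kcal/mol. Of its class 94 steps are computed alike: for them that move has a median of -0.3 kcal/mol, and eight of ten lie between -1.1 kcal/mol and +1.1 kcal/mol: this step lies inside that span. The class's median move is small, -0.3 kcal/mol, so it is the allowance that counts; the barrier at ωB97M-V/def2-TZVP of a next step computed alike is estimated by its barrier at M06-2X/def2-TZVP with the class's median added, give or take 1.4 kcal/mol: eight of ten or more of the counted steps lay inside. 1.0 kcal/mol is this step's miss with nothing added, 0.7 kcal/mol its miss with the median added (88.1 kcal/mol gives 87.8 kcal/mol, against 87.1 kcal/mol at ωB97M-V/def2-TZVP); the second is within the allowance. The 94 steps counted include this step.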